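Two bonds have to be made in `c1ccc([C:6](COC/[CH:9]=[CH:4]/[CH:1]=[CH2:8])=[CH2:2])nc1>>c1ccc([C@@:6]23COC[C@H:9]2[CH:4]=[CH:1][CH2:8][CH2:2]3)nc1`: C8-C2 and C9-C6. No bond breaks. What gives way are three double bonds: C8-C1, C4-C9 and C2-C6 each drops to a single bond, and C1-C4 rises to a double bond.

The reactant is a single molecule that carries both reacting units. C9, C4, C1 and C8 make up a diene that ends in a methylene carbon, C8. C2 and C6 make up an alkene with a methylene end at C2 and two substituents at C6: a pyridine ring, joined through the carbon next to its nitrogen, and a methylene group. That methylene group leads through an ether oxygen and a further methylene group to C9, so the diene and the alkene are linked by a chain of three atoms.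

This is an intramolecular Diels-Alder reaction: each end of the diene bonds to one alkene carbon, C8 to C2 and C9 to C6. The product `[CH:1]1=[CH:4][C@@H:9]2COC[C@@:6]2(c2ccccn2)[CH2:2][CH2:8]1` holds two new rings. One is a six-membered carbocycle with one double bond. The other is a five-membered ring of four carbons and the ether oxygen. The C9-C6 bond is shared by both rings, and the C8-C2 bond belongs to the six-membered ring alone. C6 ends up as a quaternary carbon bearing the pyridine ring, and C9 keeps one hydrogen; both are stereocentres as drawn. The bonds of the pyridine ring stay as drawn on both sides. The saddle point between these two structures is a trans transition state.

No structure was relaxed in a solvent: each number there rests on single points at the gas-phase geometries and is set against the gas phase; energies are electronic, at B3LYP-D3(BJ)/def2-SVP, the barrier counted from the minimum at the reactant end of the path; 0.5 kcal/mol or less counts as about the same. The calculation finds for this closure a barrier of 16.5 kcal/mol in the gas phase. Acetonitrile raises the barrier by 0.3 kcal/mol in the conductor-like model and lowers it by 0.4 kcal/mol in SMD: both count as about the same as in the gas phase. Toluene raises the barrier by 0.2 kcal/mol in the conductor-like model and lowers it by 0.6 kcal/mol in SMD: the first counts as about the same as in the gas phase. Between the two solvents in the conductor-like model the barrier differs by 0.1 kcal/mol, which counts as about the same. Charges are IAO charges. The labelled atoms are C9, C4, C1 and C8 of the diene and C2 and C6 of the alkene, and the bonds that change at them are C8-C2 and C9-C6, which form, and C8-C1, C1-C4, C4-C9 and C2-C6, whose orders change. At the transition state the labelled atoms bear about as much charge, signs aside, as at the reactant end of the path. In every 100 steps computed alike whose labelled atoms bear about as much charge, signs aside, at the transition state, acetonitrile in the conductor-like model lowers the barrier in 46, raises it in 18 and leaves it about the same in 36: this step belongs to the 36 with about the same barrier; in SMD acetonitrile leaves this step's barrier about the same.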